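In `C/[N:4]=[C:5](\c1ccc(Cl)cc1)[N:3]=[N+:1]=[N-:2]>>C[n:4]1[c:5](-c2ccc(Cl)cc2)[n:3][n:1][n:2]1` the one bond to be made is N4-N2, which joins the imine nitrogen N4 to the terminal nitrogen N2 of the azide chain. As drawn, from left to right, this step is an azide-tetrazole ring closure. The reactant is an imidoyl azide: C5 is double-bonded to N4 and singly bonded to two further groups, the para-chlorophenyl ring and the azide chain through N3. The azide chain runs from N3 through N1 to N2 and is drawn with cumulated double bonds, a formal positive charge on N1 and a formal negative charge on N2. N4 bears the methyl group, which stands trans to the azide chain across N4-C5 as drawn, and N4 carries no formal charge. The chlorine stands para to C5 on the aryl ring, and neither that ring nor the methyl group has a bond on the list of changes. Three further bonds change in the drawing, with the new ring in its Kekulé form: C5-N3 rises to a double bond, and N4-C5 and N3-N1 drop to single bonds. Every atom of the reactant stays in the product, so the two are isomers. The product `C[n:4]1[n:2][n:1][n:3][c:5]1-c1ccc(Cl)cc1` holds one new five-membered ring, a tetrazole of four nitrogens and one carbon, made up of N4, C5, N3, N1 and N2 and closed by N4-N2; N4 now bears the methyl group and is bonded to both C5 and N2, C5 keeps the para-chlorophenyl ring, and the formal charges are gone. Barriers from the reactant at its lowest located minimum, in electronic energy, in the gas phase, on geometries optimised at B3LYP-D3(BJ)/def2-SVP. This step's barrier is 13.6 kcal/mol at B3LYP/def2-SVP and 13.0 kcal/mol at B3LYP-D3(BJ)/def2-SVP: it moves by -0.6 kcal/mol. For that change the class's median is -0.6 kcal/mol over 355 steps computed alike; eight of ten lie between -1.0 kcal/mol and -0.5 kcal/mol; this step lies inside that span. The barrier at B3LYP/def2-SVP with the class's median added came within 0.4 kcal/mol of the barrier at B3LYP-D3(BJ)/def2-SVP in eight of ten or more of these steps: allow for as much on a next step of the class. Tried on this step: 13.0 kcal/mol expected, 13.0 kcal/mol found at B3LYP-D3(BJ)/def2-SVP: off by 0.0 kcal/mol, inside the allowance.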